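`C[C:8](=O)[O:4]/[C:1](C)=[N:2]/c1ccccc1F`

N2-C8 has to be made and O4-C8 has to be broken in `C[C:8](=O)[O:4]/[C:1](C)=[N:2]/c1ccccc1F>>C[C:8](=O)[N:2](c1ccccc1F)[C:1](C)=[O:4]`. The step drawn here, read from left to right, is a Mumm rearrangement. The reactant is a single neutral molecule with no formal charges, and its reacting atoms lie along the chain C8, O4, C1, N2. C8 is the carbonyl carbon of an acetyl group: it bears a methyl group and a doubly bonded oxygen that carries no label, and its third neighbour is O4. O4 has two single bonds, one to C8 and one to C1. C1 carries a methyl group of its own and is double-bonded to N2. N2 has two neighbours, C1 and a carbon of a six-membered fluorophenyl ring. The fluorine stands on the ring carbon next to the one bound to N2. Neither the ring nor the two methyl groups have a bond among those that change. O4 and N2 are both attached to C1, so the atom that C8 gives up and the atom that it takes up are neighbours of the same carbon. As O4-C8 breaks and N2-C8 forms, C1-O4 rises to a double bond and C1-N2 drops to a single bond. Reactant and product are isomers. In the product, N2 bears three carbons: C1, C8 and the ring carbon. O4 is now a carbonyl oxygen bound to C1 alone, which leaves two acetyl groups on N2. On geometries from B3LYP-D3(BJ)/def2-SVP throughout: electronic energies in the gas phase, with barriers from the reactant at its lowest located minimum. At B3LYP-D3(BJ)/def2-SVP this step's barrier is 16.6 kcal/mol, at ωB97M-V/def2-TZVP 18.6 kcal/mol: a move by +2.0 kcal/mol. Eight of ten of the 52 steps of its class computed alike show a move between +0.8 kcal/mol and +2.8 kcal/mol, with a median of +1.9 kcal/mol: this step lies inside that span. What to allow for on a next step of this class computed alike: 1.1 kcal/mol around the barrier at B3LYP-D3(BJ)/def2-SVP with the class's median added, as in eight of ten or more of these steps. This step's own sum, 18.5 kcal/mol, misses its barrier at ωB97M-V/def2-TZVP by 0.1 kcal/mol: within the allowance; without the median added the miss is 2.0 kcal/mol; this step is one of the 52 steps counted.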